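The reaction as drawn is `CO[c:10]1[cH:8][cH:2][cH:5]c(=O)[o:9]1.CO[C:4]#[CH:1]>>CO[C@@:10]12[CH:8]=[CH:2][C@@H:5](C(=O)[O:9]1)[C:4](OC)=[CH:1]2`. The step drawn here, read from left to right, is a Diels-Alder reaction of a 2-pyrone with an alkyne. One reactant, `CO[c:10]1[cH:8][cH:2][cH:5]c(=O)[o:9]1`, is a six-membered ring holding one oxygen, O9, and a carbonyl carbon that carries no label. Its reacting atoms are C10 and C5: C10 carries a methoxy group and stands next to O9, while C5 carries a hydrogen and stands next to the carbonyl carbon. The other reactant, `[CH:1]#[C:4]OC`, is an alkyne with two different ends: C4 carries a methoxy group and C1 a hydrogen. Two bonds form. C5-C4 joins the methoxy-bearing alkyne carbon to the ring carbon beside the carbonyl group, and C10-C1 joins the hydrogen-bearing alkyne carbon to the methoxy-bearing ring carbon. No bond is drawn as broken. Within the ring, C8-C10 drops to a single bond, C5-C2 drops to a single bond, and C2-C8 rises to a double bond. In the alkyne part, C4-C1 drops to a double bond. The product, `CO[C:4]1=[CH:1][C@:10]2(OC)[CH:8]=[CH:2][C@H:5]1C(=O)[O:9]2`, is one bicyclic molecule with C10 and C5 as its bridgeheads, linked by three bridges of two atoms each: C8 and C2, C4 and C1, and the carbonyl carbon with O9. Both reaction energies are taken between the separate, relaxed molecules of the two sides, the reactant side's energy being taken off the product side's; the class is one in which two molecules become one; the level is B3LYP-D3(BJ)/def2-SVP in the gas phase, for geometries and harmonic frequencies too. This step's reaction energy is -41.6 kcal/mol in electronic energy and -37.6 kcal/mol with zero-point energy: a correction of +4.0 kcal/mol. The correction is a change in zero-point energy, the energy that every vibration keeps even at absolute zero: one molecule made from two has more vibrations than the two had together. Over 22,029 computed steps of every class in which two molecules become one (up to 28 non-hydrogen atoms), the corrections centre on a median of +4.5 kcal/mol, with four in five between +3.4 kcal/mol and +5.6 kcal/mol; for a similar step of a class not counted here: add 4.5 kcal/mol to its electronic reaction energy; margin 1.1 kcal/mol. That count is mostly of cycloadditions, though, and a whole class of any kind can lie outside its margin. In this one class 389 steps are counted: median correction +4.1 kcal/mol, four fifths of them between +3.7 kcal/mol and +4.6 kcal/mol; this step's own correction lies inside that range. Knowing the class sharpens the estimate: add 4.1 kcal/mol to the electronic reaction energy of a further step to reach the one with zero-point energy, margin 0.5 kcal/mol, that range's farthest reach from its median; such a margin covers the correction alone and says nothing of how accurate either reaction energy is. For this step the coarser estimate is -37.1 kcal/mol, the computed value -37.6 kcal/mol: 0.5 kcal/mol away, inside the coarser rule's margin of 1.1 kcal/mol. With the class known, -41.6 kcal/mol plus 4.1 kcal/mol comes to -37.5 kcal/mol, which leaves 0.1 kcal/mol to the computed -37.6 kcal/mol, inside the class's margin of 0.5 kcal/mol; of the two the class's rule lands nearer.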